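Question: for the rearrangement `C[C:4](/C=[C:7](\C)[O:6]N)=[C:3](C)C>>C[C:4]1([C:3](C)(C)[O:6]N)C=[C:7]1C`, which bonds change, how far has each come at the saddle point, and how high is the barrier?

The answer begins with the groups on the reacting atoms, as read off the drawn reactant `C[C:4](/C=[C:7](\C)[O:6]N)=[C:3](C)C`. C7 is an alkene carbon that bears a methyl group and O6, and O6 in turn carries an amino group. C4 bears one methyl group and is double-bonded to C3, which bears two methyl groups. One unlabelled alkene carbon stands between C7 and C4. In the product `C[C:4]1([C:3](C)(C)[O:6]N)C=[C:7]1C`, C7, C4 and that unlabelled carbon make up a three-membered ring that holds one double bond, and O6 with its amino group sits on C3.

Setting the two drawings side by side gives the list of changes. C7-C4 forms and so closes the three-membered ring. C3-O6 forms. C7-O6 breaks. C4-C3 drops to a single bond. The reacting atoms C7, C4, C3 and O6 form a ring of four atoms at the saddle point.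

What would one expect from the structures alone? A forecaster who saw no number expected a costly step. The forecaster reasoned that a carbon-oxygen single bond at an alkene carbon has to be given up while a small ring with a double bond is built. It thought that nothing in the reactant prepares for either change. On the geometry, the forecaster argued that C7 and C4 are close in the reactant and that the three-carbon fragment should bend easily. The forecaster pictured O6 swinging over to C3 from a greater distance, so it expected the new carbon-oxygen bond to be the less developed of the two forming bonds. The ring-closing distance was accordingly expected to be the smaller of the two forming distances.

Now the saddle point itself. The calculation gives C7-C4 at 1.56 Å and C3-O6 at 2.18 Å and C7-O6 at 1.67 Å at the transition state. On the ring-closing distance: the forecast of 2.00 Å for C7-C4 was 0.44 Å too long. On the new bond to oxygen: the forecast of 2.30 Å for C3-O6 was 0.12 Å too long, which counts as a hit.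

How far each bond has come is a matter of bond orders, and here bond orders are Wiberg bond orders in the IAO basis and charges are IAO charges, at B3LYP-D3(BJ)/def2-SVP on the data set's geometries. The calculation gives a C7-C4 bond order of 0.76 at the transition state and a C3-O6 bond order of 0.23. The bond that breaks shows a C7-O6 bond order of 0.61, and the former double bond shows a C4-C3 bond order of 1.17. Expressed as shares: C7-C4 stands at 82% of its change in bond order, and C3-O6 stands at 25% of its change in bond order. For the breaking bond, C7-O6 stands at 39% of its change in bond order. On the two forming bonds: the blind forecast that C7-C4 would be further along than C3-O6 at the transition state holds: at the transition state, C7-C4 is further along than C3-O6. On the ring closure and the breaking bond: C7-C4 is further along than C7-O6 at the transition state. As to where the saddle point stands between the two sides, on average the three forming and breaking bonds stand at 49% of their change in bond order at the transition state, and the transition state is central.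

Does charge build up on the four reacting atoms? The calculation gives O6 with a charge of -0.37 e at the transition state, beside C7 with a charge of 0.23 e and C3 with a charge of 0.24 e. The ring carbon that receives the new bond appears as C4 with a charge of -0.01 e.

Last come the energies, and for them what follows is electronic energy at B3LYP-D3/TZVP in the gas phase wherever nothing else is named, with each barrier counted from the reactant as the data set optimised it on its own. The saddle point and the energies, at B3LYP-D3/TZVP, come from the RGD1 data set, which assigned the saddle point to this reaction with a trained classifier and reports no path followed from it at a DFT level; ours, on the data set's geometries, are the bond orders and charges, at B3LYP-D3(BJ)/def2-SVP. The calculation gives a barrier in electronic energy at B3LYP-D3/TZVP in the gas phase (above the reactant as the data set optimised it on its own) that comes to 102.2 kcal/mol. On this height: the blind forecast of 55.0 kcal/mol for the barrier in electronic energy at B3LYP-D3/TZVP in the gas phase (above the reactant as the data set optimised it on its own) was 47.2 kcal/mol too low. For the two sides set against each other, the calculation gives a reaction energy in electronic energy at B3LYP-D3/TZVP in the gas phase (between the molecules of the two sides, each as the data set optimised it on its own) that comes to 37.8 kcal/mol. For the way back from the cyclic product, the calculation gives a reverse barrier in electronic energy at B3LYP-D3/TZVP in the gas phase (above the product as the data set optimised it on its own) that comes to 64.4 kcal/mol.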